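The bonds that have to be made and broken, named by their atom labels, stand in the reaction as drawn: `CN(C)C(=O)[C@@]1(C)C[C@:6]2(C)[N:3]=[N:9][C@H:7]1[N:4]=[N:8]2>>CN(C)C(=O)[C@@]1(C)C[C:6](C)=[N:3][N:9]=[CH:7]1.[N:4]#[N:8]`. As drawn, from left to right, this step is a retro-Diels-Alder loss of dinitrogen from the bicyclic adduct of an azine and an alkene. The reactant `CN(C)C(=O)[C@@]1(C)C[C@:6]2(C)[N:3]=[N:9][C@H:7]1[N:4]=[N:8]2` has C6 and C7 as its two bridgehead carbons. Three bridges of two atoms each join them. One bridge is N3 and N9, double-bonded to each other, with N3 on C6 and N9 on C7. The second is N4 and N8, also double-bonded to each other, with N8 on C6 and N4 on C7. The third is a methylene group on C6 and a quaternary carbon on C7. Any two bridges make a six-membered ring with C6 and C7. C6 bears a methyl group and C7 a hydrogen, while the quaternary carbon bears a methyl group and the dimethylamide group. Two bonds break, C6-N8 and N4-C7, and no bond forms between atoms that were apart. N4 and N8 leave as dinitrogen, `[N:4]#[N:8]`, in which N8-N4 rises to a triple bond. The other product, `C[C:6]1=[N:3][N:9]=[CH:7][C@@](C)(C(=O)N(C)C)C1`, is a single six-membered ring: C6-N3 rises to a double bond at the methyl-bearing carbon, C7-N9 rises to a double bond at the hydrogen-bearing carbon, and N9-N3 drops to a single bond between them. Geometries from B3LYP-D3(BJ)/def2-SVP; on them electronic energies in the gas phase, barriers from the reactant at its lowest located minimum. This step's barrier reads 9.2 kcal/mol at B3LYP/def2-SVP and 9.6 kcal/mol at B3LYP-D3(BJ)/def2-SVP, a move by +0.4 kcal/mol. Over 376 steps of the class, computed alike, that change has a median of +0.3 kcal/mol; its middle eight tenths run from +0.1 kcal/mol to +0.6 kcal/mol: this step lies inside that span. A small median move, +0.3 kcal/mol: the allowance is what to mind; what carries over to a next step computed alike is the barrier at B3LYP/def2-SVP plus the class's median, with an allowance of 0.3 kcal/mol, as an estimate of the barrier at B3LYP-D3(BJ)/def2-SVP: of the steps counted, eight of ten or more bear that out. Taken as it is, this step's barrier at B3LYP/def2-SVP misses the one at B3LYP-D3(BJ)/def2-SVP by 0.4 kcal/mol; adding the median gives 9.5 kcal/mol and leaves 0.1 kcal/mol: within the allowance. The 376 steps counted include this step.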